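As drawn, `CC/[N:9]=[CH:7]/[CH:1]=[CH:2]\[CH3:3]>>CC[NH:9]/[CH:7]=[CH:1]\[CH:2]=[CH2:3]` places an ethyl group on N9 and a methyl group, C3 with its hydrogen H3, on C2. As drawn, from left to right, this step is a [1,5] sigmatropic shift of hydrogen from a methyl group, cis to the imine carbon and facing the lone pair of nitrogen, to the nitrogen of a 1-azadiene, giving a dienamine. The reactant, `[CH3:3]/[CH:2]=[CH:1]\[CH:7]=[N:9]\CC`, is an open-chain conjugated imine, with its two double bonds at C7-N9 and C2-C1. The product, `[CH2:3]=[CH:2]/[CH:1]=[CH:7]\[NH:9]CC`, is a secondary amine in which N9 bears the former H3 and the carbon chain ends in a methylene group at C3. The new bond on the product side is H3-N9, and the bond gone from the reactant is H3-C3. C7-N9 drops to a single bond, and C2-C1 drops to a single bond as well. C1-C7 rises to a double bond, and C3-C2 rises to a double bond at the end of the chain. C3 carries three hydrogens on the reactant side and two on the product side. N9 carries one hydrogen on the product side, beside its ethyl group. Across the new C1-C7 double bond of the product, N9 and C2 stand cis as drawn. The two reaction energies told here are taken between the reactant and the product, each at its lowest located minimum, as the product side's energy less the reactant side's; in this class one molecule becomes another; energies, geometries and harmonic frequencies alike come from B3LYP-D3(BJ)/def2-SVP, gas phase; 298.15 K, every species an ideal gas at 1 atm; the entropy term means minus the temperature times the entropy of the product side less that of the reactant side, so lost entropy shows as a plus. The electronic reaction energy of this step, 1.2 kcal/mol, becomes 1.7 kcal/mol in free energy: the correction amounts to +0.5 kcal/mol. Taking every class together, over 17,607 computed steps in which one molecule becomes another, none larger than 26 non-hydrogen atoms, the median correction is +0.1 kcal/mol, four in five from -1.6 kcal/mol to +3.1 kcal/mol; for any such step of a class not counted here the rule by the count of molecules lets the electronic reaction energy stand as the estimate; margin 3.0 kcal/mol. For the 193 steps counted in this class alone the correction has a median of +1.1 kcal/mol and spans +0.3 kcal/mol to +1.9 kcal/mol in four cases of five; this step lies inside that range. To estimate the reaction energy in free energy of a further step of this class, add 1.1 kcal/mol to its electronic reaction energy and allow a margin of 0.8 kcal/mol (how far that range reaches from its median: at least four in five of the counted steps stay within that margin); it is the correction's spread that the margin measures: how accurate the reaction energy is at this level is another matter; a class whose margin is over half of its median (0.8 kcal/mol on 1.1 kcal/mol) settles the correction's sign in four cases of five and leaves its size between +0.3 kcal/mol and +1.9 kcal/mol: the sign carries over, the amount does not. Here the rule by the count of molecules leaves 1.2 kcal/mol as it stands, and the calculation gives 1.7 kcal/mol: a gap of 0.5 kcal/mol, inside that rule's margin of 3.0 kcal/mol. The class's rule yields 1.2 kcal/mol plus 1.1 kcal/mol, that is 2.3 kcal/mol, and leaves 0.6 kcal/mol to the computed 1.7 kcal/mol: inside the class's margin of 0.8 kcal/mol; the nearer estimate is the one by the count of molecules.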